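`C[C:3]1(NO)[C:7](=O)[CH:1]1[NH2:2]`

The forecaster pictured the amino nitrogen N2 bridging C1 and C7 at the transition state. It reasoned that the lone pair of N2 would lean into the carbonyl carbon while the ring bond to C3 stretched. The structures themselves set the frame. The reactant `C[C:3]1(NO)[C:7](=O)[CH:1]1[NH2:2]` holds a ring of three carbon atoms, C1, C3 and C7. C7 carries the carbonyl oxygen, C1 carries the amino group with N2, and C3 carries a methyl group and a hydroxylamino group. In the product `C/[C:3](NO)=[CH:1]\[C:7](=O)[NH2:2]` the ring is gone and N2 sits on C7 as part of an amide group. Between the two pictures C7-N2 forms, C7-C3 breaks and N2-C1 breaks, while C3-C1 rises to a double bond. The four reacting atoms C1, N2, C7 and C3 make up a ring of four atoms at the saddle point.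

The forecaster expected the product to be much more stable than the reactant, since the small ring would open and a conjugated amide would appear. It reasoned that this stability should hold the barrier below that of an unassisted migration. The forecaster argued that three bonds changing at once should keep the barrier above a simple ring opening, and it thought that the barrier should stay below a homolytic cleavage. The forecaster judged that the substituents on C3 would support the developing alkene carbon and that the amino nitrogen would be a competent migrating group. For the geometry it expected a stretched ring bond and a forming bond to nitrogen still long, and it guessed that the transition state would be central.

The geometry comes before the energies. The calculation gives 1.53 Å for C7-N2 and 2.02 Å for C7-C3 and 1.64 Å for N2-C1 at the transition state. For what comes next, by bond order is meant the Wiberg bond order in the IAO basis, by charge the IAO charge, at B3LYP-D3(BJ)/def2-SVP on the data set's geometries. The calculation assigns a bond order of 0.75 for C7-N2 at the transition state and a bond order of 0.37 for C7-C3. The other bond of the nitrogen shows a bond order of 0.75 for N2-C1, and the future double bond shows a bond order of 1.07 for C3-C1. On how far each has come: C7-N2 stands at 62% of its change in bond order, and C7-C3 stands at 62% of its change in bond order. For the bond that the nitrogen gives up, N2-C1 stands at 29% of its change in bond order. Over the set, the three forming and breaking bonds have made 51% of their change in bond order on average. The charges at the migrating centre are given as a charge of 0.41 e on C7 and a charge of -0.36 e on N2.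

The question of height remains, and a convention is needed: what follows is electronic energy at B3LYP-D3/TZVP in the gas phase wherever nothing else is named, with each barrier counted from the reactant as the data set optimised it on its own. The energies are the RGD1 data set's own, at B3LYP-D3/TZVP; the set assigned the saddle point to this reaction with a trained classifier and reports no path followed from it at a DFT level; bond orders and charges are ours, at B3LYP-D3(BJ)/def2-SVP on the data set's geometries. The calculation gives a barrier of 50.1 kcal/mol in electronic energy at B3LYP-D3/TZVP in the gas phase (above the reactant as the data set optimised it on its own). For the balance of the two sides it gives a reaction energy of -53.6 kcal/mol in electronic energy at B3LYP-D3/TZVP in the gas phase (between the molecules of the two sides, each as the data set optimised it on its own). The way back meets a reverse barrier of 103.6 kcal/mol in electronic energy at B3LYP-D3/TZVP in the gas phase (above the product as the data set optimised it on its own).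

The verdicts can now be taken item by item. On the height: the blind forecast of 47.0 kcal/mol for the barrier in electronic energy at B3LYP-D3/TZVP in the gas phase (above the reactant as the data set optimised it on its own) came out 3.1 kcal/mol too low. On the forming bond: the blind forecast of 1.85 Å for C7-N2 at the transition state came out 0.32 Å too long. On the breaking ring bond: the forecast of 2.05 Å for C7-C3 came out 0.03 Å too long, which counts as a hit. On the position of the saddle point: the blind forecast that the transition state would be central holds: this is a central transition state.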